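In `COC(=O)C[C:7]#[N+:2][N-:6][C:1](C1CC1)=[O:3]>>COC(=O)C[c:7]1[n:2][n:6][c:1](C2CC2)[o:3]1`, C7 carries a methylene group, and that methylene leads on to the methyl ester. C7 is triply bonded to N2, which bears a positive formal charge. N2 is joined to N6, which bears a negative formal charge. N6 is bonded to C1, and C1 holds the cyclopropyl group and the double bond to O3. The cyclopropyl group is a three-membered ring, and it appears unchanged on the right. The ester group appears unchanged as well. The formal charges are gone on the right.

The step drawn here, read from left to right, is a ring closure of an N-acyl nitrile imine to a 1,3,4-oxadiazole.

C7 and O3 stand at the two ends of a chain of five atoms, with N2, N6 and C1 between them. The two sides hold the same atoms, so the new bond is made inside one molecule. The product has a five-membered ring.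

For the bonds that change, the bond orders are of Wiberg's kind, in the IAO basis. One bond forms, C7-O3, and it closes the ring. C1-O3 drops to a single bond. N6-C1 rises to a double bond. C7-N2, drawn as a triple bond on the left, becomes a bond of the new ring.

For the path itself, unless the sentence names something else, read every energy as electronic energy at B3LYP-D3(BJ)/def2-SVP in the gas phase and every barrier as measured from the minimum at the reactant end of the path. The atoms to watch are C7 and O3.

Where on the way does the transition state lie? 25% of the stretch of the path in which the bonds change lies before the transition state. The bond to look at is C7-O3. The point at 25% of the stretch of the path in which the bonds change has an electronic energy at B3LYP-D3(BJ)/def2-SVP in the gas phase of 6.5 kcal/mol above the minimum at the reactant end of the path, with 2.32 Å for C7-O3 (bond order 0.21).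

How high is the barrier of this ring closure? The calculation finds a barrier of 6.5 kcal/mol at B3LYP-D3(BJ)/def2-SVP in the gas phase, in electronic energy, above the minimum at the reactant end of the path. Beside it stands a barrier of 4.6 kcal/mol at ωB97M-V/def2-TZVP//B3LYP-D3(BJ)/def2-SVP in the gas phase, in electronic energy, above the minimum at the reactant end of the path.

How far has the forming bond C7-O3 come at the transition state? At the transition state the forming bond stands at 15% of its change in bond order; under 40% counts as early and over 60% as late, so it is early; the per cent of the stretch measures something else, the place on the way.

Where along the stretch does C7-O3 reach the middle of its change? C7-O3 reaches half of its change at 61% of the stretch of the path in which the bonds change. The pair to look at next is again C7 and O3. The point at 99% of the stretch of the path in which the bonds change has an electronic energy at B3LYP-D3(BJ)/def2-SVP in the gas phase of 22.6 kcal/mol below the minimum at the reactant end of the path, with 1.45 Å for C7-O3 (bond order 1.01).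

The path goes on beyond the point at 99% of that stretch: the energy there is still 10.4 kcal/mol above the minimum at the product end of the path. For the whole step, the calculation has a -33.0 kcal/mol reaction energy at B3LYP-D3(BJ)/def2-SVP in the gas phase, in electronic energy, between the minima at the two ends of the path. B3LYP-D3(BJ)/def2-SVP puts this step's reaction energy too high: on the same geometries ωB97M-V/def2-TZVP gives -42.0 kcal/mol.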